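What would someone think on seeing only `[H]/N=[CH:5]\[CH2:2][C:3](C)(N)[N:7]=C` and its two products, `C[C:3](N)=[CH2:2]` and `[H]/N=[CH:5]\[N:7]=C`? The forecaster thought of a fragmentation through four centres. The forecaster reasoned that a ring of four reacting atoms should make a shift of this kind costly, so the barrier was expected to be high.

Which bonds change can be read off the drawn structures. C2-C5 breaks. C3-N7 breaks. C5-N7 forms. C5, C2, C3 and N7 make up the four-membered ring of reacting atoms at the saddle point.

What did the forecaster think would soften the cost? The forecaster argued that the amino group on C3 could feed electron density toward C3 as C3-N7 stretches, and that the methyl group would help in the same sense. It reasoned that N7 would pick up electron density in turn, and that this density could be used to attack the imine carbon C5. The forecaster judged that both products would be reasonable closed-shell molecules, so it expected a reaction energy that would not push the transition state toward the product side. The barrier was therefore expected to be high but softened.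

What geometry did the forecaster picture? Both breaking bonds were expected to be stretched beyond their normal lengths without being severed. The forecaster reasoned that the breaking of C3-N7 should be the one helped by the amino and methyl groups, so it guessed a somewhat greater length there than for C2-C5. The transition state as a whole was expected to be central.

What lengths does the calculation give? The saddle point shows C5-N7 at 1.58 Å and C2-C5 at 1.67 Å and C3-N7 at 1.97 Å at the transition state.

How far has each bond changed? On the meaning of the terms: charges are IAO charges and bond orders are Wiberg bond orders in the IAO basis, at B3LYP-D3(BJ)/def2-SVP on the data set's geometries. For the new bond, C5-N7 stands at 67% of its change in bond order at the transition state. For the two breaking bonds, C2-C5 stands at 25% of its change in bond order, and C3-N7 stands at 57% of its change in bond order. Between the two breaking bonds, the bond order of C3-N7 at the transition state, 0.41, is smaller than that of C2-C5, 0.76. The calculation also gives a synchronicity of 0.75 at the transition state, and on average the three forming and breaking bonds stand at 50% of their change in bond order at the transition state.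

Where does the charge sit in the ring? The calculation puts 0.25 e on C3 and -0.22 e on N7.

How high is the barrier? A convention comes before the energies: unless something else is named, an energy here is an electronic energy at B3LYP-D3/TZVP in the gas phase, and a barrier is counted from the reactant as the data set optimised it on its own. The energies are the RGD1 data set's own, at B3LYP-D3/TZVP; the set assigned the saddle point to this reaction with a trained classifier and reports no path followed from it at a DFT level; bond orders and charges are ours, at B3LYP-D3(BJ)/def2-SVP on the data set's geometries. The calculation gives a 57.7 kcal/mol barrier in electronic energy at B3LYP-D3/TZVP in the gas phase (above the reactant as the data set optimised it on its own). For the two sides it gives a reaction energy of 15.0 kcal/mol in electronic energy at B3LYP-D3/TZVP in the gas phase (between the molecules of the two sides, each as the data set optimised it on its own). The back reaction has a reverse barrier of 42.7 kcal/mol in electronic energy at B3LYP-D3/TZVP in the gas phase (above the separate products, each as the data set optimised it on its own).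

What became of the guesses? On the energy, the blind forecast of 41.0 kcal/mol for the barrier in electronic energy at B3LYP-D3/TZVP in the gas phase (above the reactant as the data set optimised it on its own) came out 16.7 kcal/mol too low. On the carbon-carbon bond, the blind forecast of 2.05 Å for C2-C5 at the transition state came out 0.38 Å too long. On the carbon-nitrogen bond that breaks, the forecast of 2.10 Å for C3-N7 came out 0.13 Å too long, which counts as a hit. On the place of the saddle point between the two sides, the blind forecast that the transition state would be central holds: this is a central transition state.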